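A: Read the drawing of `C1CCN([C:4]2=[CH:1][CH:3]=[CH:2]C[CH2:8]2)C1` to begin with. A six-membered carbon ring carries a pyrrolidine ring through its nitrogen on C4. C4 is doubly bonded to C1, C1 is singly bonded to C3, and C3 is doubly bonded to C2. On the other side of C4 sits C8, a saturated carbon that bears H8.

B: And one further methylene carbon joins C2 and C8, closing the ring. What does the product `C1CCN([C:4]2=[CH:8]C[CH2:2][CH:3]=[CH:1]2)C1` ask of these atoms?

A: H8-C8 breaks and H8-C2 forms. C8-C4 rises to a double bond, and so does C1-C3. C4-C1 drops to a single bond, and C3-C2 does likewise. The nitrogen stays on C4 throughout.

B: So the hydrogen crosses from one end of the chain C8, C4, C1, C3, C2 to the other. What would someone say who sees only the drawings?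

A: The forecaster reasoned that the amino group is conjugated with a diene on both sides of the arrow. It expected little energy difference between the two ends, so the saddle point should lie in the middle of the path. The forecaster thought that the nitrogen lone pair would help the hydrogen bridge the two end carbons. It also expected the six-membered ring to resist bringing those carbons within reach of a shared hydrogen. The forecaster judged the barrier by weighing the one against the other.

B: And the mode of transfer?

A: The forecaster pictured a pericyclic hydrogen shift, in which breaking at C8 and forming at C2 should go hand in hand. It expected no intermediate and no hidden second phase.

B: Then conventions, and onto the path.

A: For all that comes now, the level is B3LYP-D3(BJ)/def2-SVP in the gas phase and the energies are given in electronic energy, unless something else is named; a barrier is counted from the minimum at the reactant end of the path. And by bond order is meant the Wiberg bond order in the IAO basis.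

B: Go to the top. Where does H8 stand between its two carbons there?

A: 50% into the stretch of the path in which the bonds change, the electronic energy at B3LYP-D3(BJ)/def2-SVP in the gas phase stands at 43.7 kcal/mol above the minimum at the reactant end of the path; H8-C2 is 1.50 Å long (bond order 0.44), H8-C8 is 1.53 Å long (0.43).

B: Is that the saddle point itself?

A: Yes, the transition state lies at 50% of the stretch of the path in which the bonds change. On its position, the blind forecast that the transition state would be central holds: judged by how far the bond changes have come, the transition state is central.

B: How do the two bonds to H8 pace each other?

A: H8-C8 is half changed at 48% of the stretch of the path in which the bonds change, and H8-C2 is half changed at 52% of that stretch. The blind forecast that the two bonds would change together along the path holds: along the path H8-C8 and H8-C2 change together.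

B: Any second episode hidden in the path?

A: As for its shape, the forecast that the path would run in one stage holds: along the path the bonds change in one stage.

B: Now the height.

A: The calculation finds a barrier in electronic energy above the minimum at the reactant end of the path at B3LYP-D3(BJ)/def2-SVP in the gas phase that comes to 43.7 kcal/mol. A single-point energy on the same geometries yields a barrier in electronic energy above the minimum at the reactant end of the path at ωB97M-V/def2-TZVP//B3LYP-D3(BJ)/def2-SVP in the gas phase that comes to 44.9 kcal/mol.

B: Against that figure?

A: The blind forecast of 33.0 kcal/mol for the barrier in electronic energy above the minimum at the reactant end of the path at B3LYP-D3(BJ)/def2-SVP in the gas phase lies 10.7 kcal/mol under the calculated value.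

B: Finish at the product end. What is left of the old bond to C8, and where is the energy?

A: 94% into the stretch of the path in which the bonds change, the electronic energy at B3LYP-D3(BJ)/def2-SVP in the gas phase stands at 21.7 kcal/mol above the minimum at the reactant end of the path; H8-C2 is 1.13 Å long (bond order 0.86), H8-C8 is 2.03 Å long (0.05).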